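The pentafluorophenyl member: `C/[C:9](c1c(F)c(F)c(F)c(F)c1F)=[S+:7]\[O-:5].N#C[C:6]#[C:1]C#N>>C[C@@:9]1(c2c(F)c(F)c(F)c(F)c2F)[S:7][O:5][C:1](C#N)=[C:6]1C#N`. The isopropyl member: `CC(C)/[C:9](C)=[S+:7]/[O-:5].N#C[C:6]#[C:1]C#N>>CC(C)[C@@:9]1(C)[S:7][O:5][C:1](C#N)=[C:6]1C#N`. As drawn, from left to right, either reaction is a 1,3-dipolar cycloaddition of a sulfine (a thiocarbonyl oxide) to an alkyne.

The alkyne is the same in both reactions: C6 and C1 are joined by a triple bond, and each of these two carbons carries a cyano group. The sulfines also share their reacting unit. C9 is double-bonded to S7, S7 is bonded to O5, the formal positive charge stands on S7 and the formal negative charge on O5, and C9 bears a methyl group. The bond changes are common to both reactions as well. C9-C6 forms and O5-C1 forms, so the carbon end and the oxygen end of the sulfine each attach to one alkyne carbon. C9-S7 drops to a single bond, and C6-C1 is a double bond in the product. As drawn, no bond breaks outright: C9 and S7, C6 and C1, and S7 and O5 all remain bonded to one another.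

One group is changed, the second carbon substituent on C9. In the pentafluorophenyl member it is a benzene ring with five fluorine atoms, bound through a ring carbon. In the isopropyl member it is bound through a central carbon that carries two methyl groups. This group sits directly on C9, an atom that gains a bond in the reaction.

Each product is a neutral five-membered ring of C9, S7, O5, C1 and C6. A cyano group stands on each of C1 and C6, and C9 is a saturated ring carbon bearing the methyl group and the varied group.

Both levels use one set of geometries, optimised at B3LYP-D3(BJ)/def2-SVP; both members' barriers are counted from the separated molecules; the numbers compared are electronic energies in the gas phase; gaps of 1.0 kcal/mol or less are left uncalled. The pentafluorophenyl member's barrier stands at 8.8 kcal/mol and the isopropyl member's at 7.7 kcal/mol at B3LYP-D3(BJ)/def2-SVP; the isopropyl member's is the lower by 1.1 kcal/mol. At ωB97M-V/def2-TZVP one finds a barrier of 18.1 kcal/mol for the pentafluorophenyl member and of 16.9 kcal/mol for the isopropyl member: the two lie 1.2 kcal/mol apart, and the isopropyl member has the lower barrier. Between B3LYP-D3(BJ)/def2-SVP and ωB97M-V/def2-TZVP the two barriers move by +9.3 kcal/mol (the pentafluorophenyl member) and +9.2 kcal/mol (the isopropyl member); the gap between the two, counted as the isopropyl member's barrier less the pentafluorophenyl member's, changes from -1.1 kcal/mol to -1.2 kcal/mol, by 0.1 kcal/mol. With 562 pairs of 457 reactions of this class counted, barriers move by 10.3 kcal/mol in the median, gaps by 0.5 kcal/mol, each taken without its sign; in eight of ten pairs the gap moves by 1.1 kcal/mol at most; counted over the 276 pairs whose gap is called at B3LYP-D3(BJ)/def2-SVP: the same order at ωB97M-V/def2-TZVP in 214, the other order in none, too close to call in 62; the count takes in this pair too. Turning to a further pair of the class, the gap at ωB97M-V/def2-TZVP is estimated as the gap at B3LYP-D3(BJ)/def2-SVP, plus or minus 1.1 kcal/mol in eight cases of ten; a barrier by itself moves by 10.3 kcal/mol in the median, at least twice as far as a gap (0.5 kcal/mol); the 1.1 kcal/mol comes from the spread of the gaps' moves and says nothing of the error of either level. This pair's own move of the gap, 0.1 kcal/mol, lies within the 1.1 kcal/mol that covers eight cases of ten; the pair's order holds: the isopropyl member has the lower barrier at B3LYP-D3(BJ)/def2-SVP and at ωB97M-V/def2-TZVP.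

How often such an estimate holds was counted on some computed cases of the class; for further cases it may hold less often.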